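Bonds to make in `[CH:3]#[N+:7][CH2-:8].C[C:4](CC#N)=[CH2:6]>>C[C@@:4]1(CC#N)[CH2:8][N:7]=[CH:3][CH2:6]1`: C3-C6 and C8-C4, two new bonds, with none to break. C6-C4 drops to a single bond, and C3-N7 drops from a triple to a double bond. In `[CH:3]#[N+:7][CH2-:8]`, C3 is the carbon triple-bonded to N7, and C8 is the methylene carbon on the other side of N7, drawn with the formal negative charge. In `[CH2:6]=[C:4](C)CC#N`, C6 is the methylene end of the double bond, and C4 carries the methyl group and the cyanomethyl group. Closing both bonds gives `C[C@:4]1(CC#N)[CH2:6][CH:3]=[N:7][CH2:8]1`, a five-membered ring of C3, N7, C8, C4 and C6.

As drawn, from left to right, this step is a 1,3-dipolar cycloaddition of a nitrile ylide to an alkene.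

What I want from this step: how high is the barrier at the level where the geometry was found, what do the other levels give for this saddle point, and how far does each value sit from the geometry's own? And what reaction energy does each level give?

The saddle point and the minima on both sides were optimised at B3LYP-D3(BJ)/def2-SVP, and every other level here is a single point on those geometries. Unless something else is named, barriers are counted from the separated molecules and given in electronic energy, in the gas phase, at B3LYP-D3(BJ)/def2-SVP.

For the geometry's own level, the calculation finds a barrier of 6.6 kcal/mol above the separated molecules, in electronic energy at B3LYP-D3(BJ)/def2-SVP in the gas phase. The first single point has a barrier of 11.5 kcal/mol above the separated molecules, in electronic energy at B3LYP/6-31G(d)//B3LYP-D3(BJ)/def2-SVP in the gas phase. Keeping that basis set and taking another functional, I get a barrier of 6.7 kcal/mol above the separated molecules, in electronic energy at M06-2X/6-31G(d)//B3LYP-D3(BJ)/def2-SVP in the gas phase. A third functional, on the basis set of the geometry's own level, comes with a barrier of 5.7 kcal/mol above the separated molecules, in electronic energy at PBE0-D3(BJ)/def2-SVP//B3LYP-D3(BJ)/def2-SVP in the gas phase. That functional with another basis set has a barrier of 7.1 kcal/mol above the separated molecules, in electronic energy at PBE0-D3(BJ)/def2-TZVP//B3LYP-D3(BJ)/def2-SVP in the gas phase. The last single point, with one more functional, stands at a barrier of 8.8 kcal/mol above the separated molecules, in electronic energy at ωB97X-D/def2-SVP//B3LYP-D3(BJ)/def2-SVP in the gas phase.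

Now the two ends of the step, in the same order. The geometry's own level has a reaction energy that comes to -70.0 kcal/mol between the separate, relaxed molecules of the two sides, in electronic energy at B3LYP-D3(BJ)/def2-SVP in the gas phase. The first single point has a reaction energy that comes to -66.8 kcal/mol between the separate, relaxed molecules of the two sides, in electronic energy at B3LYP/6-31G(d)//B3LYP-D3(BJ)/def2-SVP in the gas phase. Next in line is a reaction energy that comes to -80.5 kcal/mol between the separate, relaxed molecules of the two sides, in electronic energy at M06-2X/6-31G(d)//B3LYP-D3(BJ)/def2-SVP in the gas phase. The third functional brings a reaction energy that comes to -80.3 kcal/mol between the separate, relaxed molecules of the two sides, in electronic energy at PBE0-D3(BJ)/def2-SVP//B3LYP-D3(BJ)/def2-SVP in the gas phase. Its partner with the other basis set brings a reaction energy that comes to -77.0 kcal/mol between the separate, relaxed molecules of the two sides, in electronic energy at PBE0-D3(BJ)/def2-TZVP//B3LYP-D3(BJ)/def2-SVP in the gas phase. The last entry is a reaction energy that comes to -79.0 kcal/mol between the separate, relaxed molecules of the two sides, in electronic energy at ωB97X-D/def2-SVP//B3LYP-D3(BJ)/def2-SVP in the gas phase.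

Back to the barrier, each single point set against the geometry's own level. For the first single point, in electronic energy in the gas phase, the change from B3LYP-D3(BJ)/def2-SVP to B3LYP/6-31G(d)//B3LYP-D3(BJ)/def2-SVP raises the barrier, counted from the separated molecules, by 4.9 kcal/mol. Keeping its basis set, in electronic energy in the gas phase, the change from B3LYP-D3(BJ)/def2-SVP to M06-2X/6-31G(d)//B3LYP-D3(BJ)/def2-SVP moves the barrier, counted from the separated molecules, by 0.1 kcal/mol: the two values count as about the same. On to the third functional, in electronic energy in the gas phase, the change from B3LYP-D3(BJ)/def2-SVP to PBE0-D3(BJ)/def2-SVP//B3LYP-D3(BJ)/def2-SVP moves the barrier, counted from the separated molecules, by 0.9 kcal/mol: the two values count as about the same. With the other basis set for that functional, in electronic energy in the gas phase, the change from B3LYP-D3(BJ)/def2-SVP to PBE0-D3(BJ)/def2-TZVP//B3LYP-D3(BJ)/def2-SVP moves the barrier, counted from the separated molecules, by 0.5 kcal/mol: the two values count as about the same. For the last single point, in electronic energy in the gas phase, the change from B3LYP-D3(BJ)/def2-SVP to ωB97X-D/def2-SVP//B3LYP-D3(BJ)/def2-SVP raises the barrier, counted from the separated molecules, by 2.2 kcal/mol.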